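How high does the step drawn below climb, and where does it end? The reaction reads `c12c(cc(cc2C[C@H:1](CCC)OC1=O)OC)O.c1c2C(=O)[N:9]([O:8])C(=O)c2ccc1>>c1(O)cc(cc2c1C(=O)O[C:1](C2)CCC)OC.c1ccc2c(c1)C(=O)[N:9]([OH:8])C2=O`. The drawing shows a hydrogen atom transfer to the phthalimide N-oxyl radical.

On the left, the substrate holds a six-membered ring closed by an ester group and fused to a benzene ring, and that benzene ring carries a methoxy group and a hydroxyl group. C1 is the ring carbon that bears H1. Its other neighbours are the ring oxygen of the ester group, a ring methylene carbon attached to the benzene ring, and a propyl chain. The phthalimide oxyl is built on a five-membered imide ring, which is fused to a second benzene ring. N9 sits between two carbonyl groups and carries O8, the radical oxygen.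

Across the arrow, H1-O8 forms and C1-H1 breaks. H1 is the atom common to both. The ester group, the methoxy group and the hydroxyl group appear unchanged on the right, and each product keeps the ring skeleton of its reactant. In the product, C1 is drawn as a carbon radical.

How long are C1-H1 and H1-O8 in the transition state, and what becomes of N9-O8, drawn as a single bond on both sides? The computed lengths include C1-H1 at 1.10 Å at the path's reactant end and N9-O8 at 1.25 Å at the path's start. The saddle point shows lengths of 1.23 Å for H1-O8 and 1.31 Å for C1-H1 at the transition state, and N9-O8 at 1.33 Å at the transition state. Across the arrow, the computed values are H1-O8 at 0.98 Å in the path's last minimum and N9-O8 at 1.36 Å at the path's product end.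

That leaves the energy question. On the energy side, barriers are counted from the partners' complex, in gas-phase free energy (298 K, 1 atm, low modes after Grimme). The energies and structures were taken from OrbMol v2, which is a neural network potential. The potential approximates ωB97M-V/def2-TZVPD. A small network taught on similar steps at the potential's target DFT level corrected each electronic energy. The step carries a 19.3 kcal/mol barrier. Its balance is an 11.5 kcal/mol reaction energy between the path's two minima, with the products still together as one complex. The barrier counts from a single conformer and arrangement of the partners, and a lower one is not ruled out. The correction enters the electronic energy only, and the thermal terms are the potential's own.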